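The drawing comes first: `C=C/[CH:4]=[C:1](c1ccc(C#N)cc1)\[CH:5]=[CH:3]/[CH3:8]>>C=C[CH2:4]/[C:1](c1ccc(C#N)cc1)=[CH:5]\[CH:3]=[CH2:8]`. On the left, C1 carries an aryl ring bearing a cyano group, and C4 carries a vinyl group. C5 links C1 to C3. C8 is a methyl carbon on C3, and it holds H8.

What changes across the arrow? H8-C8 breaks and H8-C4 forms. C8-C3 rises to a double bond, C5-C1 rises to a double bond, C3-C5 drops to a single bond and C1-C4 drops to a single bond.

The step drawn here, read from left to right, is a [1,5]-sigmatropic hydrogen shift.

How hard should this be? The forecaster reasoned that a hydrogen shared between two carbons would be costly because the pi system would be partly disrupted. The aryl group on C1 and the vinyl group on C4 should delocalize the transition state and lower the barrier a little. The cyano group was thought to add a mild stabilization of developing charge separation.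

Which side should lie lower? The forecaster reasoned that the left side is fully conjugated and that C4 becomes saturated on the right. The vinyl group would then be cut off from conjugation. The new C3-C8 double bond would be a terminal alkene and less substituted. Both changes should make the product less stable, so the step should be uphill.

Now the climb itself. For the values that come next, barriers are counted from the reactant at its lowest located minimum; unless something else is named they are given in electronic energy, in the gas phase, at ωB97M-V/def2-TZVP//B3LYP-D3(BJ)/def2-SVP. The calculation finds a barrier of 40.8 kcal/mol in electronic energy above the reactant at its lowest located minimum at ωB97M-V/def2-TZVP//B3LYP-D3(BJ)/def2-SVP in the gas phase. As for the height of the climb, the blind forecast of 33.0 kcal/mol for the barrier in electronic energy above the reactant at its lowest located minimum at ωB97M-V/def2-TZVP//B3LYP-D3(BJ)/def2-SVP in the gas phase lies 7.8 kcal/mol under the calculated value.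

What happens when the energy is of another kind? Zero-point energy is the vibrational energy that a molecule keeps even in its lowest vibrational state. With it included, the count stands at a barrier of 37.8 kcal/mol in electronic energy with zero-point energy above the reactant at its lowest located minimum at ωB97M-V/def2-TZVP//B3LYP-D3(BJ)/def2-SVP in the gas phase. Enthalpy gives a barrier of 37.1 kcal/mol in enthalpy above the reactant at its lowest located minimum at ωB97M-V/def2-TZVP//B3LYP-D3(BJ)/def2-SVP in the gas phase. The harmonic treatment of free energy yields a barrier of 38.7 kcal/mol in free energy (harmonic, 1 atm) above the reactant at its lowest located minimum at ωB97M-V/def2-TZVP//B3LYP-D3(BJ)/def2-SVP in the gas phase. Its counterpart at the other standard state is a barrier of 38.7 kcal/mol in free energy (harmonic, 1 M) above the reactant at its lowest located minimum at ωB97M-V/def2-TZVP//B3LYP-D3(BJ)/def2-SVP in the gas phase. Treating the low modes after Grimme yields a barrier of 38.6 kcal/mol in free energy (low modes after Grimme, 1 atm) above the reactant at its lowest located minimum at ωB97M-V/def2-TZVP//B3LYP-D3(BJ)/def2-SVP in the gas phase. The other standard state then gives a barrier of 38.6 kcal/mol in free energy (low modes after Grimme, 1 M) above the reactant at its lowest located minimum at ωB97M-V/def2-TZVP//B3LYP-D3(BJ)/def2-SVP in the gas phase.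

From where is the climb counted? The minimum at the reactant end of the path is a second starting point, and from it the calculation shows a barrier of 37.1 kcal/mol in electronic energy above the minimum at the reactant end of the path at ωB97M-V/def2-TZVP//B3LYP-D3(BJ)/def2-SVP in the gas phase.

Where does the step lead? The path ends with a 1.6 kcal/mol reaction energy in electronic energy between the minima at the two ends of the path at ωB97M-V/def2-TZVP//B3LYP-D3(BJ)/def2-SVP in the gas phase. The step carries a 3.0 kcal/mol reaction energy in electronic energy between the minima at the two ends of the path at B3LYP-D3(BJ)/def2-SVP in the gas phase. The two sides show a 4.2 kcal/mol reaction energy in electronic energy between the separate, relaxed molecules of the two sides at ωB97M-V/def2-TZVP//B3LYP-D3(BJ)/def2-SVP in the gas phase. The blind forecast of 5.0 kcal/mol for the reaction energy in electronic energy between the separate, relaxed molecules of the two sides at ωB97M-V/def2-TZVP//B3LYP-D3(BJ)/def2-SVP in the gas phase lies 0.8 kcal/mol over the calculated value and counts as a hit.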